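Start with what the forecaster had in front of it: the structures, the bonds that change, the level, the medium and the question asked. It could see no energy, no length and no charge, and neither can you yet. Here is the step: `CC[C:2]#[N+:4][O-:5].CCO[C:3]#[CH:9]>>CCO[c:3]1[c:2](CC)[n:4][o:5][cH:9]1`. Read the labels off with care. The step drawn here, read from left to right, is a 1,3-dipolar cycloaddition of a nitrile oxide to an alkyne. Partner A is `CC[C:2]#[N+:4][O-:5]`, which bears C2, N4 and O5, and partner B is `[CH:9]#[C:3]OCC`, which bears C3 and C9. The ethoxy group sits on C3, the ethyl group sits on C2, and C9 carries a hydrogen. Two bonds form, C2-C3 and O5-C9, and the product carries a ring of five atoms.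

What could one make of that? The forecaster reasoned that the ethoxy group should make C9 the electron-rich end of the triple bond and C3 the electron-poor end. It reasoned that C2 should be the electrophilic end of partner A and O5 the nucleophilic end. The forecaster concluded that joining C2 to C3 and O5 to C9 would pair electrophile with electrophile and nucleophile with nucleophile. It argued that so poor a match should raise the barrier above the cost of a well-matched cycloaddition. The forecaster guessed a single figure for that barrier. The forecaster expected closing the ring to release a great deal of energy; it concluded that the transition state should be early. It expected both forming bonds to be still long there, and it guessed a length for each.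

Now you get to see what stayed hidden from the forecaster, and we take it in turn: the path, the energies, the geometry, the bonds. Begin with the path itself: the path runs in one stage.

How high is the climb? Keep one convention in mind: unless something else is named, barriers are counted from the separated molecules and given in electronic energy, in the gas phase, at ωB97M-V/def2-TZVP//B3LYP-D3(BJ)/def2-SVP. One figure is a barrier that comes to 10.4 kcal/mol in electronic energy above the separated molecules at B3LYP-D3(BJ)/def2-SVP in the gas phase. Next comes a barrier that comes to 15.0 kcal/mol in electronic energy above the separated molecules at ωB97M-V/def2-TZVP//B3LYP-D3(BJ)/def2-SVP in the gas phase. The blind forecast of 15.0 kcal/mol for the barrier in electronic energy above the separated molecules at ωB97M-V/def2-TZVP//B3LYP-D3(BJ)/def2-SVP in the gas phase turned out exactly right, which counts as a hit. Across the whole step, from one side of the arrow to the other, the calculation reaches a reaction energy that comes to -86.0 kcal/mol in electronic energy between the separate, relaxed molecules of the two sides at ωB97M-V/def2-TZVP//B3LYP-D3(BJ)/def2-SVP in the gas phase.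

What goes into that barrier? Look at the two partners at the saddle point. It takes 16.6 kcal/mol of electronic energy to distort partner A into its transition-state shape at B3LYP-D3(BJ)/def2-SVP in the gas phase. Next comes 7.5 kcal/mol of electronic energy to distort partner B into its transition-state shape at B3LYP-D3(BJ)/def2-SVP in the gas phase. Against these two costs stands an electronic interaction energy of -13.6 kcal/mol between the two distorted partners at the transition state at B3LYP-D3(BJ)/def2-SVP in the gas phase.

Where do the frontier orbitals sit? The calculation has the HOMO of partner A at -6.8 eV at B3LYP-D3(BJ)/def2-SVP and the LUMO of partner A at 0.6 eV at B3LYP-D3(BJ)/def2-SVP. For the other molecule there are the HOMO of partner B at -6.5 eV at B3LYP-D3(BJ)/def2-SVP and the LUMO of partner B at 1.3 eV at B3LYP-D3(BJ)/def2-SVP. The gap from the HOMO of partner B to the LUMO of partner A at B3LYP-D3(BJ)/def2-SVP, 7.1 eV, is smaller than the gap from the HOMO of partner A to the LUMO of partner B at B3LYP-D3(BJ)/def2-SVP, 8.1 eV.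

Now measure the saddle point. In the optimised structure you find C2-C3 measuring 2.18 Å at the transition state. The forecast of 2.15 Å for C2-C3 turned out 0.03 Å too short, which counts as a hit. The other new bond shows O5-C9 measuring 2.39 Å. The forecast of 2.35 Å for O5-C9 turned out 0.04 Å too short, which counts as a hit. For scale, the path ends with C2-C3 measuring 1.44 Å at the product end of the path and O5-C9 measuring 1.35 Å.

How far have the bonds come, and how much charge has moved? Take the definitions along: the charges are IAO charges and the bond orders are of Wiberg's kind, in the IAO basis, at B3LYP-D3(BJ)/def2-SVP. On the charge, partner A has given up 0.03 e of charge at the transition state, and partner B has taken up 0.03 e of charge at the transition state. Then the bonds. The forming pair shows a C2-C3 bond order of 0.26 at the transition state and an O5-C9 bond order of 0.20. Those already present in the partners stand at an N4-O5 bond order of 1.42, a C2-N4 bond order of 2.13 and a C3-C9 bond order of 2.49. The two forming bonds have made 20% of their change in bond order on average. The blind forecast that the transition state would be early holds: this is an early transition state.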